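`C[C@@:3]1(c2cccc(F)c2)[CH:1]=[CH:4][O:6]1>>C/[C:3](c1cccc(F)c1)=[CH:1]/[CH:4]=[O:6]`

`C[C@@:3]1(C(F)F)[CH:1]=[CH:4][O:6]1>>C/[C:3](C(F)F)=[CH:1]/[CH:4]=[O:6]`

One class holds both reactions shown: taken from left to right as drawn, either one is a four-electron ring opening of a 2H-oxete.

Notes to self. The 3-fluorophenyl member and the difluoromethyl member share a methyl group on C3 and the same reacting atoms: C3, C1, C4 and O6. On the left-hand side of each reaction stands a four-membered ring of three carbons and one oxygen, with one carbon-carbon double bond in it. Going round the drawing, the ring runs C3, C1, C4, O6 and back to C3, with C1 and C4 as the doubly bonded pair. C3 is the saturated ring carbon: it holds O6 and two substituents. On the right-hand side the ring is gone, leaving an open chain, an unsaturated aldehyde, with C4 as the aldehyde carbon and O6 as its oxygen. The bond changes are the same for both members. O6-C3 breaks. C1-C3 rises to a double bond, O6-C4 rises to a double bond, and C4-C1 drops to a single bond. The one changed group is the other substituent on C3: an aryl ring with fluorine at the meta position in the 3-fluorophenyl member, a carbon carrying two fluorines and one hydrogen in the difluoromethyl member. On both sides it sits directly on C3, an atom whose bonds change. On the left-hand side, that is the ring carbon holding O6. On the right-hand side, it is one end of the C1-C3 double bond, three bonds away from O6.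

The same structures, those optimised at B3LYP-D3(BJ)/def2-SVP, are used at both levels; only the level changes; the reaction energies stay electronic and in the gas phase; both reaction energies are defined alike: the difference between the reactant and the product, each at its lowest located minimum, with the left-hand side subtracted; lower means more negative or less positive, and a lower member is named only where the two differ by more than 1.0 kcal/mol.

For the reaction energy at B3LYP-D3(BJ)/def2-SVP the calculation returns -28.3 kcal/mol for the 3-fluorophenyl member and -24.9 kcal/mol for the difluoromethyl member: a difference of 3.4 kcal/mol, and the 3-fluorophenyl member lies lower.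

The reaction energies at B3LYP-D3(BJ)/def2-TZVP are -30.5 kcal/mol (the 3-fluorophenyl member) and -25.6 kcal/mol (the difluoromethyl member); the 3-fluorophenyl member's reaction energy is the lower of the two, by 4.9 kcal/mol.

Subtracting the 3-fluorophenyl member's reaction energy from the difluoromethyl member's gives the energy of a formal exchange: the difluoromethyl member's reaction forwards, the 3-fluorophenyl member's backwards.

The step from B3LYP-D3(BJ)/def2-SVP to B3LYP-D3(BJ)/def2-TZVP changes the reaction energy of the 3-fluorophenyl member by -2.2 kcal/mol and that of the difluoromethyl member by -0.7 kcal/mol; that takes the difference from +3.4 kcal/mol to +4.9 kcal/mol: a change of 1.5 kcal/mol.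

For this class the count runs over 368 pairs, which draw on 264 reactions: one reaction energy shifts by 0.9 kcal/mol and a pair's difference by 0.6 kcal/mol (median sizes); in eight pairs out of ten the difference changes by 1.2 kcal/mol at most; for the 303 pairs that can be ranked at B3LYP-D3(BJ)/def2-SVP, the ranking at B3LYP-D3(BJ)/def2-TZVP is the same in 286, reversed in none and too close to call in 17; this pair was itself counted.

For one more pair from the class, no correction is applied: the difference at B3LYP-D3(BJ)/def2-SVP is taken over at B3LYP-D3(BJ)/def2-TZVP, and eight times out of ten that misses by 1.2 kcal/mol or less; the lower member stays the lower in 286 of 303 pairs that can be ranked; for a single reaction energy the median shift is 0.9 kcal/mol, above the difference's 0.6 kcal/mol yet under two times that; agreement between the two settings is counted; the accuracy of either level is a separate matter.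

The rule, applied to this pair, misses by 1.5 kcal/mol, outside the 1.2 kcal/mol allowed; and the 3-fluorophenyl member keeps the lower reaction energy from B3LYP-D3(BJ)/def2-SVP to B3LYP-D3(BJ)/def2-TZVP.

How often such an estimate holds was counted on some computed cases of the class; for further cases it may hold less often.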